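`CS[C:3](=[S:2])[O:7][c:8]1cccc(-c2ccccc2Cl)c1`

A: C8-S2 has to form and C8-O7 has to break in `CS[C:3](=[S:2])[O:7][c:8]1cccc(-c2ccccc2Cl)c1>>CS[C:3]([S:2][c:8]1cccc(-c2ccccc2Cl)c1)=[O:7]`.

B: What else changes between the two drawn structures?

A: C3 is bonded to both O7 and S2 on each side, and it also carries the methylthio group. O7-C3 rises to a double bond, and C3-S2 drops to a single bond. As drawn, from left to right, this step is a 1,3 shift of an aryl group from oxygen to sulfur in O-aryl thiono compounds.

B: What sits on the carbon that moves?

A: C8 is a carbon of a benzene ring. The position meta to it bears a second ring, with a chlorine ortho to the link between the two rings.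

B: Then the questions are plain. Is C8 attached to both O7 and S2 at the saddle point? How far has each bond come there? What happens to the charges on the atoms involved? And where does the step end?

A: The optimised saddle point has a single imaginary frequency of 561i cm-1 and 2.32 Å for C8-S2 and 1.87 Å for C8-O7 at the transition state. The two ends of the path have a C8-O7 distance of 1.39 Å at the reactant end of the path and a C8-S2 distance of 1.79 Å at the product end of the path.

B: And in terms of bond order?

A: By bond order is meant the Wiberg bond order in the IAO basis, by charge the IAO charge, at B3LYP-D3(BJ)/def2-SVP. The structure between the two ends shows C8-S2 with a bond order of 0.52 at the transition state and C8-O7 with a bond order of 0.42. C8-S2 stands at 51% of its change in bond order, and C8-O7 stands at 56% of its change in bond order.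

B: And the bonds around C3?

A: Around C3 the same structure shows O7-C3 with a bond order of 1.43 and C3-S2 with a bond order of 1.33.

B: Where does that place it between reactant and product?

A: The saddle point is central, with a synchronicity of 0.95 at the transition state.

B: Is there an intermediate on the way?

A: The path has a single stage.

B: Now the charges on the two atoms that trade places on C8.

A: O7 carries a charge of -0.29 e on O7 at the reactant end of the path and then a charge of -0.38 e on O7 at the transition state. S2 carries a charge of -0.15 e on S2 at the reactant end of the path and then a charge of -0.05 e on S2 at the transition state.

B: How high is the climb?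

A: The level is ωB97X-D/def2-TZVP//B3LYP-D3(BJ)/def2-SVP in the gas phase, the energies are given in enthalpy and a barrier is counted from the minimum at the reactant end of the path, unless something else is named. The calculation gives a barrier of 40.1 kcal/mol at ωB97X-D/def2-TZVP//B3LYP-D3(BJ)/def2-SVP in the gas phase, in enthalpy, above the minimum at the reactant end of the path.

B: And where does the step end?

A: It ends with a -15.9 kcal/mol reaction energy at ωB97X-D/def2-TZVP//B3LYP-D3(BJ)/def2-SVP in the gas phase, in enthalpy, between the minima at the two ends of the path.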